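How far along its path does the saddle point of this ketene step lie, and where does it stand among the steps of its class?

At the reactant end of the path, before any bond has started to change, stand the two intact ketenes `C[CH:5]=[C:9]=O` and `BrC=[C:3]=[O:2]`; the other end of the path is `C[C@H:5]1[C:9](=O)[O:2]/[C:3]1=C\Br`. The step drawn here, read from left to right, is a [2+2] cycloaddition of two ketenes to a 4-alkylidene beta-lactone (the diketene type).

Take the methyl ketene. C5 is its terminal carbon, joined by a double bond to C9, and it carries a methyl group and one hydrogen. C9 is the central ketene carbon, with a second double bond to an oxygen that has no label. Now the bromo ketene. C3 is its central carbon, joined by one double bond to O2 and by another to a terminal carbon without a label. That terminal carbon carries the bromine atom and one hydrogen.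

Two bonds form between the two molecules. C5-C3 forms between the methyl-bearing carbon of one ketene and the central carbon of the other. C9-O2 forms between the central carbon of the methyl ketene and the oxygen of the bromo ketene. Within the methyl ketene, C5-C9 drops to a single bond. Within the bromo ketene, C3-O2 drops to a single bond. The oxygen on C9 keeps its double bond and stands in the product as a carbonyl group. C3 keeps its double bond to the bromine-bearing carbon, which lies outside the ring of the product.

The product holds a four-membered ring with one oxygen in it. Its members, in order round the ring, are C5, C9, O2 and C3. Among the four reacting atoms, C5 alone carries a singly bonded group of its own beyond hydrogen, the methyl group, and it is drawn as a stereocentre in the product. The bromine stands one atom away from C3, on the neighbouring terminal carbon. The unlabelled oxygen stands next to C9, and O2 carries nothing beyond its bonds to C3 and C9.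

A bond's progress is the share made of its change in Wiberg bond order from end to end of the path; the energies, electronic, in the gas phase, at B3LYP-D3(BJ)/def2-SVP, count from the complex of the two partners. 15.6 kcal/mol up to the saddle point, -30.2 kcal/mol from end to end of the path. The saddle point in numbers: C5-C3 1.68 Å (bond order 0.68) and C9-O2 2.44 Å (bond order 0.13). There the two forming bonds have come 41% of their way on the mean; in its class, 251 steps computed alike, the median is 33% and eight of ten lie between 26% and 44%: this step lies inside that span. Up to a reaction energy of -30.8 kcal/mol, their median, these steps make up the more downhill half, with saddle points at a median of 28%; the other half at 39%: in this class the bonds have come less far at the saddle points of the more downhill steps; this step is of the less downhill half. From class to class: of the 87 classes computed alike, the third whose median reaction energies are the most downhill (-107.9 kcal/mol to -31.5 kcal/mol) has its classes' saddle points at a median of 27%, the middle third 39%, the third at the uphill end (-9.5 kcal/mol to +39.7 kcal/mol) 51%; this step's class, at -30.8 kcal/mol, is of the middle third; for related steps textbooks know this direction, the more downhill the earlier the saddle point, as the Hammond postulate. Over the steps of this step's class the bond in C5-C3's place is the further along at the saddle point in 97 of every 100, the one in C9-O2's place in 0; in 3 the two are level or no call can be made; in this step C5-C3 is the further along. On a next step of this step's class allow for 11 points to either side of the class's median: eight of ten or more of its steps lie within that; less far the more downhill that next step is.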